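I have a cyano-substituted four-membered ring that splits into two small molecules: what happens to its bonds, and how large is the barrier of that step?

Begin with the drawing of the reaction, `N#C[C@@H:6]1[O:7][CH2:9][CH2:1]1>>[CH2:9]=[CH2:1].N#C[CH:6]=[O:7]`: the cyano group and one hydrogen sit on C6, the ring oxygen O7 is bonded to C6 and C9, and C9 and C1 are methylene ends with two hydrogens each. A carbon-carbon bond breaks, a carbon-oxygen bond breaks, a carbon-carbon single bond becomes a double bond and a carbon-oxygen single bond becomes a double bond: this pattern the step shares with the other members of its class, steps that start from one molecule, all from two public data sets, all recomputed at one level. For the class it counts which bonds change and which of them share an atom, nothing else in the molecule; no member has more than 9 non-hydrogen atoms.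

The reactant `N#C[C@H:6]1[CH2:1][CH2:9][O:7]1` is an oxetane, a saturated ring of one oxygen and three carbons, with O7 between C6 and C9 and with C1 between C9 and C6. C6 is the one substituted ring atom and the stereocentre of the molecule, and the carbon of the cyano group is bonded directly to it. All four ring bonds take part in the step. C6-C1 breaks and C9-O7 breaks, and these two bonds share no atom. At the saddle point the reacting atoms C6, O7, C9 and C1 form a ring of four atoms. The new bonds in the products are two double bonds: C1-C9 rises to a double bond in ethene `C=C`, and C6-O7 rises to a double bond in formyl cyanide `N#C[CH:6]=[O:7]`, where C6 is now a carbonyl carbon and no stereocentre, and O7 is bonded to C6 alone.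

Both barriers count from the minimum at the reactant end of the path, at B3LYP-D3(BJ)/def2-SVP, with geometries and harmonic frequencies of that level, as an ideal gas at 298.15 K and 1 atm; in this class one molecule passes through the saddle point. From electronic to Gibbs free energy a barrier adds three changes: zero-point energy, thermal enthalpy, and entropy times minus the temperature. This step has an electronic barrier of 66.0 kcal/mol; in free energy it stands at 61.9 kcal/mol: a correction of -4.1 kcal/mol. Taken alone the entropy term amounts to -0.7 kcal/mol; with one molecule, translation is kept and rotation nearly so, and what changes is vibration. In the 90 steps counted for this class the median correction is -3.5 kcal/mol, four in five from -4.6 kcal/mol to -2.7 kcal/mol; this step's correction lies inside that range. For a further step of the class: its electronic barrier less 3.5 kcal/mol, margin 1.1 kcal/mol: enough in at least four of five counted steps. For this step the median correction gives 62.5 kcal/mol, the computed barrier 61.9 kcal/mol: a gap of 0.6 kcal/mol, inside the margin.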